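How high is the barrier of this step, and which of its numbers do I quote?

Look first at what the drawing puts around the reacting atoms: `Cl[C:1]1=[CH:5]C[CH:8]=[CH:4]1.CCC/[CH:6]=[N:9]/C>>CCC[C@@H:6]1[C@@H:8]2C[C@@H:5]([C:1](Cl)=[CH:4]2)[N:9]1C`. The chlorine sits on C1, a neighbour of C5, and a methylene group links C5 and C8 in the five-membered ring. On the other molecule, the propyl chain sits on C6 and the methyl group on N9. Two new bonds form, C8-C6 and C5-N9. C8-C4, C1-C5 and C6-N9 each drop to a single bond, and C4-C1 rises to a double bond.

The step drawn here, read from left to right, is a hetero-Diels-Alder reaction of a diene with a heterodienophile.

From the structures alone, the forecaster reasoned that nothing on the imine lowered its empty pi orbital. It thought that the orbital match with the diene would be poor. The forecaster expected the nitrogen lone pair to add some repulsion and the chlorine to help only mildly. The locked shape of the diene should keep the barrier from being extreme. Even so, the barrier should stand clearly above that of a simple alkene cycloaddition. For the energy of the whole step, the forecaster reasoned that trading two pi bonds for two sigma bonds would release energy. It thought that a strong carbon-nitrogen pi bond and a weak new carbon-nitrogen sigma bond would hold that gain back.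

Before any energy, we need one convention: unless the sentence names something else, read every energy as electronic energy at ωB97M-V/def2-TZVP on geometries from B3LYP-D3(BJ)/def2-SVP in the gas phase and every barrier as measured from the separated molecules. Read that way, the calculation gives a barrier of 24.3 kcal/mol at ωB97M-V/def2-TZVP//B3LYP-D3(BJ)/def2-SVP in the gas phase, in electronic energy, above the separated molecules. The blind forecast of 27.0 kcal/mol for the barrier in electronic energy above the separated molecules at ωB97M-V/def2-TZVP//B3LYP-D3(BJ)/def2-SVP in the gas phase came out 2.7 kcal/mol too high.

That is the bare electronic energy, and other kinds of energy can be quoted for the same saddle point. Zero-point energy is the vibrational energy that a molecule keeps even at absolute zero. Including it gives a barrier of 26.4 kcal/mol at ωB97M-V/def2-TZVP//B3LYP-D3(BJ)/def2-SVP in the gas phase, in electronic energy with zero-point energy, above the separated molecules. Enthalpy comes next, with a barrier of 25.6 kcal/mol at ωB97M-V/def2-TZVP//B3LYP-D3(BJ)/def2-SVP in the gas phase, in enthalpy, above the separated molecules. In free energy the saddle point stands at a barrier of 39.8 kcal/mol at ωB97M-V/def2-TZVP//B3LYP-D3(BJ)/def2-SVP in the gas phase, in free energy (harmonic, 1 atm), above the separated molecules. With the low modes after Grimme, the figure is a barrier of 40.4 kcal/mol at ωB97M-V/def2-TZVP//B3LYP-D3(BJ)/def2-SVP in the gas phase, in free energy (low modes after Grimme, 1 atm), above the separated molecules. A change of standard state gives a barrier of 37.9 kcal/mol at ωB97M-V/def2-TZVP//B3LYP-D3(BJ)/def2-SVP in the gas phase, in free energy (harmonic, 1 M), above the separated molecules. Applying both treatments gives a barrier of 38.6 kcal/mol at ωB97M-V/def2-TZVP//B3LYP-D3(BJ)/def2-SVP in the gas phase, in free energy (low modes after Grimme, 1 M), above the separated molecules.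

Now ask where the count starts. Counted from the complex, the saddle point stands at a barrier of 29.0 kcal/mol at ωB97M-V/def2-TZVP//B3LYP-D3(BJ)/def2-SVP in the gas phase, in electronic energy, above the complex of the two partners. In free energy, the same starting point gives a barrier of 35.1 kcal/mol at ωB97M-V/def2-TZVP//B3LYP-D3(BJ)/def2-SVP in the gas phase, in free energy (harmonic, 1 M), above the complex of the two partners.

Finally, consider where the step leads. The step shows a -19.3 kcal/mol reaction energy at ωB97M-V/def2-TZVP//B3LYP-D3(BJ)/def2-SVP in the gas phase, in electronic energy, between the separate, relaxed molecules of the two sides. The blind forecast of -19.0 kcal/mol for the reaction energy in electronic energy between the separate, relaxed molecules of the two sides at ωB97M-V/def2-TZVP//B3LYP-D3(BJ)/def2-SVP in the gas phase came out 0.3 kcal/mol too high, which counts as a hit. The path shows a -14.6 kcal/mol reaction energy at ωB97M-V/def2-TZVP//B3LYP-D3(BJ)/def2-SVP in the gas phase, in electronic energy, between the minima at the two ends of the path.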